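Which bonds have to be made and broken in `C[N-:3][N+:6]#[C:7]C(F)(F)F.Fc1ccccc1C[C:2]#[CH:8]>>C[n:3]1[n:6][c:7](C(F)(F)F)[c:2](Cc2ccccc2F)[cH:8]1`? C7-C2 and N3-C8 form, and no bond is drawn as breaking. The step drawn here, read from left to right, is a 1,3-dipolar cycloaddition of a nitrile imine to an alkyne.

Read the left side with me. N3 carries the methyl group and the formal negative charge, N6 carries the formal positive charge, and C7 carries the trifluoromethyl group. In the other partner, C8 is the end of the alkyne and carries hydrogen, while C2 carries the methylene group linked to the fluorinated benzene ring. C7-N6 and C2-C8 are drawn as triple bonds on the left. On the right, both stand in a five-membered ring built from N3, N6, C7, C2 and C8.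

Where does the geometry come from? The saddle point and the minima on both sides were optimised at B3LYP-D3(BJ)/def2-SVP, and at the saddle point the reacting atoms form a ring of five atoms. Every other level in this case is a single point on those structures. You now have two open questions. How high is the barrier at each level? And how far does each value stand from the one at the level of the optimisation?

Before any energy, one convention: unless the sentence names something else, read every energy as electronic energy at B3LYP-D3(BJ)/def2-SVP in the gas phase and every barrier as measured from the complex of the two partners.

What do you get at the level of the optimisation? The calculation gives a 13.2 kcal/mol barrier at B3LYP-D3(BJ)/def2-SVP in the gas phase, in electronic energy, above the complex of the two partners. For the whole step you get a -109.4 kcal/mol reaction energy at B3LYP-D3(BJ)/def2-SVP in the gas phase, in electronic energy, between the minima at the two ends of the path.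

Now change the basis set alone. This single point yields a 12.2 kcal/mol barrier at B3LYP-D3(BJ)/6-31G(d)//B3LYP-D3(BJ)/def2-SVP in the gas phase, in electronic energy, above the complex of the two partners. The whole step comes to a -109.2 kcal/mol reaction energy at B3LYP-D3(BJ)/6-31G(d)//B3LYP-D3(BJ)/def2-SVP in the gas phase, in electronic energy, between the minima at the two ends of the path. In electronic energy in the gas phase, the change from B3LYP-D3(BJ)/def2-SVP to B3LYP-D3(BJ)/6-31G(d)//B3LYP-D3(BJ)/def2-SVP moves the barrier, counted from the complex of the two partners, by 1.0 kcal/mol: the two values count as about the same.

What about the next basis set? Here you read a 14.5 kcal/mol barrier at B3LYP-D3(BJ)/def2-TZVP//B3LYP-D3(BJ)/def2-SVP in the gas phase, in electronic energy, above the complex of the two partners. For the whole step, this single point yields a -102.1 kcal/mol reaction energy at B3LYP-D3(BJ)/def2-TZVP//B3LYP-D3(BJ)/def2-SVP in the gas phase, in electronic energy, between the minima at the two ends of the path. In electronic energy in the gas phase, the change from B3LYP-D3(BJ)/def2-SVP to B3LYP-D3(BJ)/def2-TZVP//B3LYP-D3(BJ)/def2-SVP raises the barrier, counted from the complex of the two partners, by 1.3 kcal/mol.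

Last comes a different functional with that same basis set. On the same structures you find a 17.3 kcal/mol barrier at ωB97X-D/def2-TZVP//B3LYP-D3(BJ)/def2-SVP in the gas phase, in electronic energy, above the complex of the two partners. The whole step stands at a -111.4 kcal/mol reaction energy at ωB97X-D/def2-TZVP//B3LYP-D3(BJ)/def2-SVP in the gas phase, in electronic energy, between the minima at the two ends of the path. In electronic energy in the gas phase, the change from B3LYP-D3(BJ)/def2-SVP to ωB97X-D/def2-TZVP//B3LYP-D3(BJ)/def2-SVP raises the barrier, counted from the complex of the two partners, by 4.1 kcal/mol.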